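`C/[N:9]=[N+:6](\C)[N-:1]c1ccc(F)cc1.Cl[C:3]#[CH:5]>>C[N:9]1[N:6](C)[N:1](c2ccc(F)cc2)[C:3](Cl)=[CH:5]1`

`C/[N:9]=[N+:6](\C)[N-:1]c1c(F)c(F)c(F)c(F)c1F.Cl[C:3]#[CH:5]>>C[N:9]1[N:6](C)[N:1](c2c(F)c(F)c(F)c(F)c2F)[C:3](Cl)=[CH:5]1`

Read from left to right, both reactions drawn here are of one class: each is a 1,3-dipolar cycloaddition of an azimine to an alkyne.

One group changes between these two drawings: the aryl ring on N1. The 4-fluorophenyl member has a benzene ring with a single fluorine, opposite the ring carbon attached to N1. The pentafluorophenyl member has fluorine on all five ring carbons free to carry one. Everything else in the two drawings is identical.

The azimine is a chain of three nitrogens. N9 carries a methyl group and is double-bonded to N6. N6 carries the second methyl group and a formal plus charge. N1 carries the formal minus charge and the aryl ring. The alkyne is chloroacetylene: two carbons joined by a triple bond, with chlorine on C3 and hydrogen on C5.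

In both members two bonds form, N9-C5 and N1-C3, joining the ends of the nitrogen chain to the two alkyne carbons. Every atom of both molecules ends up in the product. N9-N6 drops to a single bond, and C5-C3 drops to a double bond.

The changed ring sits directly on a reacting atom: N1 is one end of the new bond N1-C3. The fluorines sit on carbons of that ring, none of them a reacting atom.

Each product is a five-membered ring of N9, N6, N1, C3 and C5, drawn with no formal charges. N9 and N6 keep their methyl groups, N1 its aryl ring, C3 its chlorine and C5 its hydrogen.

Both media use one set of geometries, optimised in the gas phase; gaps of 1.0 kcal/mol or less are left uncalled; a barrier means, for both members, the height above the separated molecules; electronic energy and the level B3LYP-D3(BJ)/def2-SVP apply to every barrier here.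

In the gas phase the barrier is 11.9 kcal/mol for the 4-fluorophenyl member and 12.5 kcal/mol for the pentafluorophenyl member; with 0.6 kcal/mol between the two, the barriers are too close to call.

In a conductor-like polarizable continuum model of acetonitrile one finds a barrier of 13.6 kcal/mol for the 4-fluorophenyl member and of 14.9 kcal/mol for the pentafluorophenyl member: the 4-fluorophenyl member has the lower barrier, by 1.3 kcal/mol.

From the gas phase to the conductor-like model of acetonitrile the 4-fluorophenyl member's barrier moves by +1.7 kcal/mol and the pentafluorophenyl member's by +2.4 kcal/mol; the pentafluorophenyl member's barrier less the 4-fluorophenyl member's makes a gap of +0.6 kcal/mol before the change and of +1.3 kcal/mol after, a move of 0.7 kcal/mol.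

Taking the counted pairs of the class together, 354 pairs of 297 reactions, the median size of a barrier's move is 3.7 kcal/mol, that of a gap's move 1.1 kcal/mol; 2.1 kcal/mol or less is the move of eight gaps in ten; taken over the 213 pairs whose gap is called in the gas phase: the same order in the conductor-like model of acetonitrile in 173, the other order in 2, too close to call in 38; this pair is among those counted.

If a further pair of this class is in question, what the gap is in the gas phase serves as the estimate in the conductor-like model of acetonitrile, and eight of ten stay within 2.1 kcal/mol of that; a barrier by itself moves by 3.7 kcal/mol in the median, at least twice as far as a gap (1.1 kcal/mol); these numbers are on the change of medium alone, not on how true the continuum model is.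

The gap of this pair moves by 0.7 kcal/mol, which lies within the 2.1 kcal/mol that covers eight cases of ten; the order of the two is too close to call in the gas phase and called in the conductor-like model of acetonitrile, with the 4-fluorophenyl member the lower.

How often such an estimate holds was counted on some computed cases of the class; for further cases it may hold less often.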